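`Cl[C:7]([CH:2]=[C:4]=[O:8])=[O:1].COC[CH:5]=[O:9]>>COC[C@H:5]1[O:1][C:7](Cl)=[CH:2][C:4](=[O:8])[O:9]1`

`c1ccc([C:7]([CH:2]=[C:4]=[O:8])=[O:1])cc1.COC[CH:5]=[O:9]>>COC[C@H:5]1[O:1][C:7](c2ccccc2)=[CH:2][C:4](=[O:8])[O:9]1`

The two reactions shown share their class: either one, taken from left to right as drawn, is a [4+2] cycloaddition of an alpha-oxoketene with a carbonyl compound to a 1,3-dioxin-4-one.

The single change between the two structures is the group on C7: a chlorine atom in the chloro member, a phenyl ring in the phenyl member. On the left-hand side of each reaction stand two molecules. One is the alpha-oxoketene, in which C7 is doubly bonded to O1 and singly bonded to C2, C2 is doubly bonded to C4, and C4 is doubly bonded to O8. The other is an aldehyde bearing a methoxymethyl group, with C5 doubly bonded to O9. On the right-hand side of each reaction stands one molecule, a six-membered ring holding two oxygen atoms. Its ring runs through O1, C7, C2, C4, O9 and C5, and back to O1. The right-hand side has two bonds that the left-hand side lacks: O1-C5 and C4-O9 form, and these close the ring. No atom pair bonded on the left-hand side is parted on the right-hand side. O1-C7 drops to a single bond, C2-C4 drops to a single bond, C5-O9 drops to a single bond, and C7-C2 rises to a double bond. The group that differs is bonded to C7 on both sides. C7 is itself an atom whose bonds change, and it stands next to O1, which carries the new bond O1-C5, and two bonds away from C4, which carries the new bond C4-O9.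

One definition serves both members: right-hand side less left-hand side, taken between the separate, relaxed molecules of the two sides; structures are not part of the comparison: reactants and products are those of B3LYP-D3(BJ)/def2-SVP, and so are the harmonic frequencies; lower means more negative or less positive, and a lower member is named only where the two differ by more than 1.0 kcal/mol; neither the level nor the medium changes: each number is a reaction energy at B3LYP-D3(BJ)/def2-SVP in the gas phase; the conditions behind a free energy are an ideal gas at 1 atm for each molecule, and 298.15 K; two molecules end as one in both reactions: translation and rotation are given up for vibration, a loss of entropy that the free energy counts and the electronic energy does not. The chloro member's reaction energy in electronic energy amounts to -23.0 kcal/mol, the phenyl member's to -35.2 kcal/mol; the difference comes to 12.2 kcal/mol, and the lower value belongs to the phenyl member. In free energy the chloro member shows a reaction energy of -3.9 kcal/mol, the phenyl member one of -15.4 kcal/mol: a difference of 11.5 kcal/mol, and the phenyl member lies lower. The difference, the phenyl member's reaction energy less the chloro member's, is what a formal exchange would cost or give: the phenyl member's reaction forwards together with the chloro member's backwards. The chloro member's reaction energy shifts by +19.1 kcal/mol between electronic energy and free energy; the phenyl member's shifts by +19.8 kcal/mol; the difference was -12.2 kcal/mol and becomes -11.5 kcal/mol: a change of 0.7 kcal/mol. Within the class (824 counted pairs from 468 reactions), a reaction energy shifts by 19.7 kcal/mol in the median, a difference by 0.4 kcal/mol (sizes only); eight in ten differences change by 0.8 kcal/mol at most; of 551 pairs with a lower member in electronic energy, that member is still the lower in free energy in 498, the other one in 3, and the call is too close in 50; this pair is part of that count. On a further pair from this class, the difference in electronic energy serves as the estimate in free energy, to within 0.8 kcal/mol eight times out of ten; of the 551 ranked pairs the ranking survives in 498; one reaction energy alone shifts by 19.7 kcal/mol in the median, at least double the 0.4 kcal/mol of a difference; agreement between the two settings is counted; the accuracy of the harmonic treatment is a separate matter. This pair's own difference changes by 0.7 kcal/mol between the two settings, within the rule's 0.8 kcal/mol; the phenyl member stays the lower member, in electronic energy and in free energy.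

How often such an estimate holds was counted on some computed cases of the class; for further cases it may hold less often.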